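`C[C:4](=[O:7])[CH-:8][N+:5]#[C:6]C1OCCO1>>C[c:4]1[o:7][c:6](C2OCCO2)[n:5][cH:8]1`

`CC[C:6]#[N+:5][CH-:8][C:4](C)=[O:7]>>CC[c:6]1[n:5][cH:8][c:4](C)[o:7]1`

The pair shown is made of two reactions of a single class: each time, from left to right as drawn, a ring closure of a C-acyl nitrile ylide to an oxazole.

In both the 1,3-dioxolan-2-yl member and the ethyl member, the left-hand side is an open chain with the same acetyl end: C4 carries a methyl group, is double-bonded to O7 and is joined to C8, a carbon with one hydrogen and a formal negative charge. C8 is bound to N5, which has a formal positive charge and a triple bond to C6. The right-hand side of each reaction is a neutral oxazole, a five-membered ring of O7, C6, N5, C8 and C4. The bond that the right-hand side has and the left-hand side has not is C6-O7, and it closes the ring. No bond between two atoms is gone. With the ring written in localised double bonds, C4-O7 drops to a single bond, C8-C4 rises to a double bond, and C6-N5, triple on the left-hand side, is double on the right-hand side. The one group that is changed stands directly on C6, an atom whose bonds change: a 1,3-dioxolan-2-yl group in the 1,3-dioxolan-2-yl member, an ethyl group in the ethyl member. On the left-hand side C6 ends the chain; on the right-hand side it is the ring carbon between O7 and N5.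

Right-hand side less left-hand side, taken between the reactant and the product, each at its lowest located minimum: that is either member's reaction energy; the reaction energies compared come from the single level B3LYP-D3(BJ)/def2-SVP, for the gas phase; reaction energies are ranked with their signs, the more negative being the lower, and not ranked at 1.0 kcal/mol or less apart; reactants and products keep the structures optimised at B3LYP-D3(BJ)/def2-SVP, where their harmonic frequencies are computed as well; the conditions behind a free energy are an ideal gas at 1 atm for each molecule, and 298.15 K.

In electronic energy the reaction energy of the 1,3-dioxolan-2-yl member is -38.9 kcal/mol and that of the ethyl member -40.3 kcal/mol; the ethyl member's reaction energy is the lower of the two, by 1.4 kcal/mol.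

Taken in free energy, the reaction energy is -34.9 kcal/mol in the 1,3-dioxolan-2-yl member's case and -35.0 kcal/mol in the ethyl member's: a difference of 0.1 kcal/mol, too close to call.

The ethyl member's reaction energy less the 1,3-dioxolan-2-yl member's equals the energy of an exchange on paper, in which the ethyl member's reaction runs forwards and the 1,3-dioxolan-2-yl member's backwards.

As the kind of energy changes, the 1,3-dioxolan-2-yl member's reaction energy shifts by +4.0 kcal/mol, the ethyl member's by +5.3 kcal/mol: the difference goes from -1.4 kcal/mol to -0.1 kcal/mol, a change of 1.3 kcal/mol.

From 41 reactions of this class 40 pairs were formed and counted: a reaction energy shifts by 4.3 kcal/mol in the median, a difference by 0.7 kcal/mol (sizes only); eight in ten differences change by 1.2 kcal/mol at most; for the 29 pairs that can be ranked in electronic energy, the ranking in free energy is the same in 23, reversed in none and too close to call in 6; this pair was itself counted for the class.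

For a pair of the class that was not counted, the difference in electronic energy serves as the estimate in free energy, to within 1.2 kcal/mol eight times out of ten; the lower member stays the lower in 23 of 29 pairs that can be ranked; a difference changes by 0.7 kcal/mol in the median, a reaction energy on its own shifts by 4.3 kcal/mol: at least twice as much; what is measured is the change of the kind of energy, not the error of the harmonic treatment.

This pair's own difference changes by 1.3 kcal/mol between the two settings, outside the rule's 1.2 kcal/mol; the ethyl member lies lower in electronic energy, while in free energy no lower member can be named.

How often such an estimate holds was counted on some computed cases of the class; for further cases it may hold less often.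

With the geometries unchanged, a better level, ωB97M-V/def2-TZVP, gives electronic reaction energies of -47.0 kcal/mol for the 1,3-dioxolan-2-yl member and -48.1 kcal/mol for the ethyl member.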